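`COC(=O)C[NH+:9](CC(=O)OC)[BH3-:7].O=[C:4]=[O:1]`

Two bonds have to form in this step, H9-O1 and H7-C4, and two have to break, H9-N9 and B7-H7. The labelled reaction is `COC(=O)C[NH+:9](CC(=O)OC)[BH3-:7].O=[C:4]=[O:1]>>COC(=O)C[N:9](CC(=O)OC)[BH2:7].O=[CH:4][OH:1]`. As drawn, from left to right, this step is a transfer of two hydrogens from an amine borane to carbon dioxide.

On the left, N9 carries three groups besides B7: H9 and two methylene arms, each ending in a methyl ester group. B7 carries three hydrogens, and H7 is one of them. As drawn, N9 has a formal plus charge and B7 a formal minus charge. The second molecule on the left is carbon dioxide, with C4 in the middle and O1 as one of its two oxygens, doubly bonded to C4.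

On the right, the former H7 is bonded to C4 and the former H9 to O1, so C4-O1 drops to a single bond. N9 and B7 stay bonded to each other, carry no formal charges, and B7 keeps two hydrogens. The two hydrogens therefore leave neighbouring atoms and arrive on neighbouring atoms.

Energies and bond orders now come in. The level is B3LYP-D3(BJ)/def2-SVP in the gas phase and the energies are given in electronic energy, unless something else is named; a barrier is counted from the complex of the two partners. Bond orders are Wiberg bond orders in the IAO basis. Along the path the bonds change in one stage.

The atoms to look at are H9 and H7, each with the atom that receives it: O1 for H9 and C4 for H7. 2% into the stretch of the path in which the bonds change, the electronic energy at B3LYP-D3(BJ)/def2-SVP in the gas phase stands at 8.1 kcal/mol above the complex of the two partners; H9-O1 is 1.67 Å long (bond order 0.08), H7-C4 is 2.09 Å long (0.03), H9-N9 is 1.03 Å long (0.78), B7-H7 is 1.22 Å long (0.94).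

Two hydrogens change partners on this path, and somewhere along it stands the saddle point. Where does the transition state lie? The transition state comes at 52% of the stretch of the path in which the bonds change. Judged by how far the bond changes have come, the transition state is central.

How high does it stand? The climb comes out as a 26.8 kcal/mol barrier in electronic energy above the complex of the two partners at B3LYP-D3(BJ)/def2-SVP in the gas phase. Beside it stands a 33.0 kcal/mol barrier in electronic energy above the complex of the two partners at ωB97M-V/def2-TZVP//B3LYP-D3(BJ)/def2-SVP in the gas phase.

What do H9-O1, H7-C4, H9-N9 and B7-H7 look like at the transition state? 52% into the stretch of the path in which the bonds change, the electronic energy at B3LYP-D3(BJ)/def2-SVP in the gas phase stands at 26.8 kcal/mol above the complex of the two partners; H9-O1 is 1.23 Å long (bond order 0.42), H7-C4 is 1.27 Å long (0.54), H9-N9 is 1.28 Å long (0.44), B7-H7 is 1.46 Å long (0.39). H7 is the atom shared by B7-H7 and H7-C4. B7-H7 and H7-C4 are about equally far along at the transition state.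

The next place to look is the close of the stretch, again at H9 with N9 and O1, and at H7 with B7 and C4. 100% into the stretch of the path in which the bonds change, the electronic energy at B3LYP-D3(BJ)/def2-SVP in the gas phase stands at 14.0 kcal/mol above the complex of the two partners; H9-O1 is 0.98 Å long (bond order 0.77), H7-C4 is 1.12 Å long (0.82), H9-N9 is 1.98 Å long (0.06), B7-H7 is 1.83 Å long (0.09). At 100% of that stretch the path is not yet at its end: the energy there lies 18.8 kcal/mol above the minimum at the product end of the path. The calculation gives a reaction energy of -4.8 kcal/mol in electronic energy between the minima at the two ends of the path at B3LYP-D3(BJ)/def2-SVP in the gas phase.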